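`Fc1ccc([N:5]=[N+:8]=[N-:7])cc1.N#CC[CH:4]=[CH2:9]>>N#CC[C@H:4]1[N:7]=[N:8][N:5](c2ccc(F)cc2)[CH2:9]1`

`CC(C)(C)[N:5]=[N+:8]=[N-:7].N#CC[CH:4]=[CH2:9]>>CC(C)(C)[N:5]1[N:8]=[N:7][C@@H:4](CC#N)[CH2:9]1`

One class holds both reactions shown: taken from left to right as drawn, either one is a 1,3-dipolar cycloaddition of an azide to an alkene.

The 4-fluorophenyl member and the tert-butyl member share one alkene partner and one chain of three nitrogen atoms. On the left-hand side of each stand two separate molecules. One is the alkene, whose terminal methylene carbon C9 is double-bonded to C4, and C4 carries a cyanomethyl group. The other is an azide, its chain drawn with N5 double-bonded to N8 and N8 double-bonded to N7, a formal positive charge on N8 and a formal negative charge on N7. On the right-hand side of each stands one neutral molecule with a five-membered ring made up of N5, N8, N7, C4 and C9. The right-hand side has two bonds that the left-hand side lacks: N5-C9 forms, and N7-C4 forms. N5-N8 drops to a single bond, and C9-C4 drops to a single bond. The two formal charges are gone. The one group that is changed is bonded to N5 on each side, so it sits on an atom whose bonds change. In the 4-fluorophenyl member it is a benzene ring joined to N5 through one ring carbon, with fluorine on the ring carbon opposite that one. In the tert-butyl member it is a carbon joined to N5 and bearing three methyl groups.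

The same structures, those optimised at B3LYP-D3(BJ)/def2-SVP, are used at both levels; both reaction energies are defined alike: the difference between the separate, relaxed molecules of the two sides, with the left-hand side subtracted; reaction energies are ranked with their signs, the more negative being the lower, and not ranked at 1.0 kcal/mol or less apart; neither the kind of energy nor the medium changes: each number is an electronic reaction energy in the gas phase. At B3LYP-D3(BJ)/def2-SVP, -28.9 kcal/mol is computed as the reaction energy of the 4-fluorophenyl member, -28.3 kcal/mol as that of the tert-butyl member, 0.6 kcal/mol from each other: no lower member is named. At B3LYP-D3(BJ)/def2-TZVP the reaction energy of the 4-fluorophenyl member is -22.6 kcal/mol and that of the tert-butyl member -21.1 kcal/mol; the 4-fluorophenyl member's reaction energy is the lower of the two, by 1.5 kcal/mol. The difference, the tert-butyl member's reaction energy less the 4-fluorophenyl member's, is itself a reaction energy: that of a formal exchange, the tert-butyl member's reaction run forwards and the 4-fluorophenyl member's run backwards. The step from B3LYP-D3(BJ)/def2-SVP to B3LYP-D3(BJ)/def2-TZVP changes the reaction energy of the 4-fluorophenyl member by +6.3 kcal/mol and that of the tert-butyl member by +7.2 kcal/mol; the difference reads +0.6 kcal/mol at B3LYP-D3(BJ)/def2-SVP and +1.5 kcal/mol at B3LYP-D3(BJ)/def2-TZVP and so changes by 0.9 kcal/mol. For 837 counted pairs from 758 reactions of the class, by size, reaction energies shift by 6.8 kcal/mol in the median and differences change by 0.5 kcal/mol; eight in ten differences change by no more than 1.0 kcal/mol; of 574 pairs with a lower member at B3LYP-D3(BJ)/def2-SVP, that member is still the lower at B3LYP-D3(BJ)/def2-TZVP in 490, the other one in 1, and the call is too close in 83; this pair is one of the pairs counted for the class. In the case of one more pair from this class, the difference at B3LYP-D3(BJ)/def2-SVP serves as the estimate at B3LYP-D3(BJ)/def2-TZVP, to within 1.0 kcal/mol eight times out of ten; in 490 of the 574 ranked pairs the lower member stays the same; for a single reaction energy the median shift is 6.8 kcal/mol: at least twice a difference's 0.5 kcal/mol; whether either level is right in itself, these counts do not say. For this pair the rule is off by 0.9 kcal/mol, a miss within the 1.0 kcal/mol that covers eight pairs in ten; and a ranking is possible at B3LYP-D3(BJ)/def2-TZVP (the 4-fluorophenyl member lower) but not at B3LYP-D3(BJ)/def2-SVP.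

How often such an estimate holds was counted on some computed cases of the class; for further cases it may hold less often.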